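Student: When people quote "the barrier" for this step, which number do they mean?

Tutor: Begin with the ring of five atoms in which the bonds change, in the reaction `CC[C:2](C)=[N+:5]=[N-:1].CC(=O)OC[C:9]#[C:8]C>>CC[C@:2]1(C)[N:5]=[N:1][C:9](COC(C)=O)=[C:8]1C`. The step drawn here, read from left to right, is a 1,3-dipolar cycloaddition of a diazo compound to an alkyne. C2, N5 and N1 belong to the diazo compound, C8 and C9 to the alkyne. C2 carries an ethyl and a methyl group, C8 a methyl group, and C9 the methylene that holds the ester group. Two bonds form, C2-C8 and N1-C9. C2-N5 drops to a single bond. C8-C9 is drawn triple on the left and double on the right.

All the numbers below belong to one saddle point on this path. How high does it stand above the separated molecules? How far does the figure move from one kind of energy to the next? What do the low modes and the standard state do to it?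

Here the level is ωB97M-V/def2-TZVP//B3LYP-D3(BJ)/def2-SVP in the gas phase, energies are told in electronic energy and a barrier is measured from the separated molecules, save where something else is named. The calculation gives the step a barrier that comes to 11.2 kcal/mol above the separated molecules, in electronic energy at ωB97M-V/def2-TZVP//B3LYP-D3(BJ)/def2-SVP in the gas phase.

What does zero-point energy do to that figure? The step then has a barrier that comes to 12.4 kcal/mol above the separated molecules, in electronic energy with zero-point energy at ωB97M-V/def2-TZVP//B3LYP-D3(BJ)/def2-SVP in the gas phase.

And enthalpy? Here the saddle point stands at a barrier that comes to 11.7 kcal/mol above the separated molecules, in enthalpy at ωB97M-V/def2-TZVP//B3LYP-D3(BJ)/def2-SVP in the gas phase. Going from electronic energy to enthalpy at B3LYP-D3(BJ)/def2-SVP in the gas phase moves the barrier, counted from the separated molecules, by 0.5 kcal/mol: the two values count as about the same.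

Now for the kind of energy that most people mean. The free energy of activation is the free energy of the saddle point minus that of the separated molecules, at a chosen temperature and standard state. For this step the calculation arrives at a barrier that comes to 27.4 kcal/mol above the separated molecules, in free energy (harmonic, 1 atm) at ωB97M-V/def2-TZVP//B3LYP-D3(BJ)/def2-SVP in the gas phase. Going from electronic energy to free energy (harmonic, 1 atm) at B3LYP-D3(BJ)/def2-SVP in the gas phase raises the barrier, counted from the separated molecules, by 16.2 kcal/mol.

What happens when the low modes get their own treatment? The step shows a barrier that comes to 27.2 kcal/mol above the separated molecules, in free energy (low modes after Grimme, 1 atm) at ωB97M-V/def2-TZVP//B3LYP-D3(BJ)/def2-SVP in the gas phase.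

What of the standard state? Changing it gives a barrier that comes to 25.5 kcal/mol above the separated molecules, in free energy (harmonic, 1 M) at ωB97M-V/def2-TZVP//B3LYP-D3(BJ)/def2-SVP in the gas phase. With the low modes treated as before, the step has a barrier that comes to 25.3 kcal/mol above the separated molecules, in free energy (low modes after Grimme, 1 M) at ωB97M-V/def2-TZVP//B3LYP-D3(BJ)/def2-SVP in the gas phase.

Where does the step lead? It ends at the five-membered ring `CC[C@]1(C)N=NC(COC(C)=O)=C1C`.

The step has a reaction energy that comes to -50.8 kcal/mol between the minima at the two ends of the path, in electronic energy at B3LYP-D3(BJ)/def2-SVP in the gas phase.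

The path shows a reaction energy that comes to -56.2 kcal/mol between the minima at the two ends of the path, in electronic energy at ωB97M-V/def2-TZVP//B3LYP-D3(BJ)/def2-SVP in the gas phase.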